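Bonds first, and here is the whole step in one drawing: `O[C@@H](Cc1ccccc1)C[C:1](c1ccccc1)=[O:2].[RuH2:3]<-1<-2(<-[NH:6](CC[P]2(C)C)CC[P]1(C)C)<-[C-]#[O+]>>O[C@@H](Cc1ccccc1)C[C@@H:1](c1ccccc1)[O-:2].[RuH+:3]<-1<-2(<-[C-]#[O+])<-[P](CC[NH:6]2CC[P]1(C)C)(C)C`. As drawn, C1-H3 forms, and Ru3-H3 breaks. What happens here is the shift of a hydride from a pincer complex of ruthenium to a carbonyl group, as far as the ion pair. I am keeping these notes in the order of the step: the metal, the atoms that move, the open questions, then the three points and the energies. The origin of both energies and geometries is OrbMol v2, a neural network potential. Now the metal. The ligands of Ru3 at the start include carbon monoxide and an amine pincer with two dimethylphosphino arms. Arrows in the drawing mark ligands that give both electrons of the bond. Ru3 also carries a second hydride without a label, and that one stays on the metal in both halves of the drawing. N6 sits at the middle of the pincer and carries H6. The other partner is a ketone: C1 carries O2, a phenyl ring and a chain ending in a secondary alcohol with a benzyl group. The drawing fixes the configuration of the alcohol carbon, and in the final form C1 is a new stereocentre with a fixed configuration of its own. That final form also puts a negative charge on O2 and a positive charge on Ru3. The atoms to watch are H3, H6 and O2.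

The drawing leaves some things open. How do the partners sit before anything moves? How far along is the transfer at the transition state, and does N6-H6 reach O2 there? Does H3 part from Ru3 completely? Where does H6 finish?

At the start the two molecules make up one complex. No bond lengths are given for the start and the end, as too few were checked. Now the saddle point, with the moving hydride first. At the top of the barrier C1-H3 stands at 1.65 Å, and at the top of the barrier Ru3-H3 comes to 1.76 Å. The angle Ru3-H3-C1 is 147° at the top of the barrier. O2···H6 reads 1.83 Å at the top of the barrier, and N6-H6 is 1.03 Å at the top of the barrier. At the top of the barrier the angle N6-H6-O2 comes to 154°. On the carbonyl, O2-C1 comes to 1.25 Å at the top of the barrier. On the pincer, Ru3-N6 is 2.18 Å at the top of the barrier. Then the last point of the walk. The drawing leaves it out, but at the end H3 is still held by Ru3 as well. At the end H6 is still on N6 and holds O2, and the two ions lie together as a pair.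

Energies last. OrbMol v2 aims to copy ωB97M-V/def2-TZVPD; a small network taught at this level on like steps corrected the electronic energies. The electronic energies include no zero-point energy, while a hydrogen moves in this step. The measure is gas-phase electronic energy, from the starting form. The forward step takes a climb of 4.8 kcal/mol to the saddle point. The barrier starts from a single conformer and arrangement of the partners, and a lower one is not ruled out. The end minus the start is 0.2 kcal/mol, too little to call one the lower.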